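In `[CH:3]#[N+:9][CH2-:4].Cc1ccc([C:6]#[C:2]C)cc1>>Cc1ccc([C:6]2=[C:2](C)[CH2:4][N:9]=[CH:3]2)cc1` the bonds to be made are C3-C6 and C4-C2, and what gives way is one link in each of the two triple bonds. As drawn, from left to right, this step is a 1,3-dipolar cycloaddition of a nitrile ylide to an alkyne. The ylide `[CH:3]#[N+:9][CH2-:4]` is a chain of three atoms with N9 in the middle, bearing the formal positive charge. One end, C3, carries one hydrogen and a triple bond to N9. The other end, C4, is a methylene carbon with the formal negative charge and a single bond to N9. The alkyne `C[C:2]#[C:6]c1ccc(C)cc1` has a para-tolyl group on C6 and a methyl group on C2, so neither of its triple-bonded carbons carries a hydrogen. C3 bonds to C6, and C4 bonds to C2. The alkyne's C6-C2 link drops to a double bond, and the formal charges are gone. The product `C[C:2]1=[C:6](c2ccc(C)cc2)[CH:3]=[N:9][CH2:4]1` is a new five-membered ring: C3 bears its one hydrogen and a double bond to N9, C4 is a ring methylene between N9 and C2, and C6 and C2 keep their para-tolyl and methyl groups.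

Electronic energies in the gas phase, barriers from the complex of the two partners; both levels on geometries from B3LYP-D3(BJ)/def2-SVP. 15.9 kcal/mol at B3LYP-D3(BJ)/def2-SVP, 16.8 kcal/mol at ωB97M-V/def2-TZVP: this step's barrier moves by +0.9 kcal/mol between the two. Over 61 steps of the class, computed alike, that change has a median of +1.2 kcal/mol; its middle eight tenths run from +0.5 kcal/mol to +1.9 kcal/mol: this step lies inside that span. For a next step computed alike expect the barrier at ωB97M-V/def2-TZVP within 0.7 kcal/mol of its barrier at B3LYP-D3(BJ)/def2-SVP plus the class's median: no fewer than eight of ten counted steps lay within the allowance. With nothing added this step's barriers at B3LYP-D3(BJ)/def2-SVP and at ωB97M-V/def2-TZVP lie 0.9 kcal/mol apart; the sum comes to 17.1 kcal/mol with the median, 0.3 kcal/mol away: within the allowance. This step is itself among the 61 steps counted.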